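Between `O=C1CC[N+:6](=[CH2:9])[N-:7]1` and `C[C:1]#[C:2]CO`, two new bonds have to be made, one from C9 and one from N7, each to a carbon of the triple bond C1-C2, and no bond breaks as drawn. In the same step, C9-N6 drops to a single bond and C1-C2 drops to a double bond. The ring molecule is a five-membered ring with a carbonyl group and two bonded nitrogen atoms. N6 carries the formal positive charge and the methylene end C9, and N7 carries the formal negative charge and stands next to the carbonyl group. In the chain, C1 bears a methyl group and C2 a hydroxymethyl group. The two ends of the triple bond differ, so two pairings exist. Once C9 goes to one carbon, N7 must go to the other.

On path 2, C9-C2 and N7-C1 form and give `C[C:1]1=[C:2](CO)[CH2:9][N:6]2CCC(=O)[N:7]12`, with the methyl-bearing carbon on N7. On path 1, C9-C1 and N7-C2 form and give `C[C:1]1=[C:2](CO)[N:7]2C(=O)CC[N:6]2[CH2:9]1`, with the hydroxymethyl-bearing carbon on N7. Both products hold two fused five-membered rings that share the nitrogen-nitrogen bond. In either product the new ring contains C1, C2, C9, N6 and N7. The carbonyl group and the hydroxyl group stay as drawn. Three questions are open. Does the pairing change how far the new bonds have come at the transition state? Which pairing comes with the smaller barrier, and by how much? How do the two products stand in energy?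

For the progress of the forming bonds, bond orders are Wiberg bond orders in the IAO basis, at B3LYP-D3(BJ)/def2-SVP. Following path 2, C9-C2 has made 37% of its change in bond order at the transition state of path 2, and N7-C1 has made 20% of its change in bond order. Path 1 brings the other pair: C9-C1 has made 35% of its change in bond order at the transition state of path 1, and N7-C2 has made 20% of its change in bond order. As for the position along the path, the transition state is early in both paths. Set side by side, the two paths are about the same in the mean share of their change in bond order that the two forming bonds have made and the synchronicity, all at the transition state. The pairing remains the difference that can be read off the drawn structures: N7 meets C2 on path 1 and C1 on path 2.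

For the energies that now come in, unless the sentence names something else, read every energy as electronic energy at ωB97M-V/def2-TZVP on geometries from B3LYP-D3(BJ)/def2-SVP in the gas phase and every barrier as measured from the separated molecules. Going from path 2 to path 1 lowers the barrier in electronic energy above the separated molecules at ωB97M-V/def2-TZVP//B3LYP-D3(BJ)/def2-SVP in the gas phase by 2.1 kcal/mol, from 8.6 kcal/mol to 6.5 kcal/mol. On these barriers, path 1 is favoured over path 2, of the paths computed. The two products are isomers, built from the same atoms. Turning to them, the reaction energy in electronic energy between the separate, relaxed molecules of the two sides at ωB97M-V/def2-TZVP//B3LYP-D3(BJ)/def2-SVP in the gas phase on path 2, -60.4 kcal/mol, is higher than that on path 1, -63.8 kcal/mol. One further pair of barriers remains: the barrier in electronic energy above the separated molecules at B3LYP-D3(BJ)/def2-SVP in the gas phase on path 2, 3.0 kcal/mol, is higher than that on path 1, 0.5 kcal/mol.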